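`CC(C)[C:1](O)=[O:3].C[CH3:7]`

Note to self: the ring at the saddle point holds four reacting atoms, C1, O3, H7 and C7, and the reaction as drawn is `CC(C)[C:1](O)=[O:3].C[CH3:7]>>CC(C)[C:1](O)([OH:3])[CH2:7]C`. The steps of one class all share one pattern of changing bonds between the same elements; in this step a carbon-carbon bond forms, a hydrogen-oxygen bond forms, a carbon-hydrogen bond breaks and a carbon-oxygen double bond becomes a single bond; the members are steps that start from two molecules, taken from a public data set and computed anew. For the class it counts which bonds change and which of them share an atom, nothing else in the molecules; no member has more than 10 non-hydrogen atoms.

One molecule is isobutyric acid. Its carboxyl carbon C1 bears the double-bonded oxygen O3, a hydroxyl group and an isopropyl group, and O3 itself carries no hydrogen. The other molecule is ethane: C7 is one of its two carbons and bears H7, two further hydrogens and the methyl group. Each molecule brings one bonded pair to the ring, C1 and O3 from the acid, C7 and H7 from ethane, and both molecules are neutral as drawn. H7 is the one atom that changes partner: C7-H7 breaks and O3-H7 forms, on the oxygen that had no hydrogen. C7 then bonds to the carboxyl carbon: C1-C7 forms, the new bond between the two molecules. C1-O3 drops to a single bond. The product is a geminal diol: C1 now bears two hydroxyl groups, the isopropyl group and an ethyl group attached through C7.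

Measured from the separated molecules, the two barriers share one level, B3LYP-D3(BJ)/def2-SVP, which also gave geometries and harmonic frequencies; each gas counts as ideal, 1 atm, 298.15 K; in this class two molecules meet at the saddle point. From electronic to Gibbs free energy a barrier adds three changes: zero-point energy, thermal enthalpy, and entropy times minus the temperature. +9.0 kcal/mol: that is the correction of this step, whose barrier is 80.2 kcal/mol in electronic energy and 89.2 kcal/mol in free energy. Taken alone the entropy term amounts to +12.0 kcal/mol; joining two freely moving molecules into one unit at the saddle point trades translation and rotation for vibration. +9.3 kcal/mol is the median correction over 86 of the class's steps, and +7.4 kcal/mol to +10.7 kcal/mol holds four in five of them; the step told here lies inside that range. To estimate a further step of this class, add 9.3 kcal/mol to its electronic barrier and expect to be within 1.9 kcal/mol, as for at least four in five counted steps. Here: 89.5 kcal/mol by the sum, 89.2 kcal/mol by the calculation: 0.3 kcal/mol apart, inside the margin.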